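In `COC(=O)[C:2]1=[CH:9][C@H:5]2C[C@](C)(Br)[C@@H:8]1[O:6][C:4]2=O>>COC(=O)[C:2]1=[CH:8][C@@](C)(Br)C[CH:5]=[CH:9]1.O=[C:4]=[O:6]`, two bonds have to break, C5-C4 and C8-O6, and three double bonds have to be made, C5-C9, C2-C8 and O6-C4. As drawn, from left to right, this step is a retro-Diels-Alder loss of carbon dioxide from the bicyclic adduct of a 2-pyrone and an alkene.

What is the reactant? It is a bicycle with C5 and C8 as its bridgeheads. Three bridges of two atoms each join them. One is C9 and C2, linked by a double bond. One is C4 and O6, where C4 also carries a carbonyl oxygen. The third is a chain of two carbons.

What are the products? C4 leaves with O6 and its carbonyl oxygen as carbon dioxide. The other product is a single six-membered carbocycle, a cyclohexadiene.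

How do the ring bonds change? C5-C9 rises to a double bond. C2-C8 rises to a double bond as well. C9-C2 drops to a single bond, and it now links the two double bonds of the diene. In the departing fragment, O6-C4 rises to a double bond.

What sits at the reacting atoms? C2 carries the methyl ester group. C5, C8 and C9 each carry one hydrogen. C5 is bonded to the methylene group of the two-carbon chain. C8 is bonded to the chain's other carbon, which bears a methyl group and a bromine. C5 and C8 are drawn as stereocentres in the reactant and as alkene carbons in the product.

Every barrier here is an electronic energy at B3LYP-D3(BJ)/def2-SVP; each barrier stands above the reactant at its lowest located minimum; the geometries are those optimised in the gas phase, and a solvent model enters by single-point energies on them. The barrier of this step is 34.2 kcal/mol in a conductor-like polarizable continuum model of acetonitrile, 34.5 kcal/mol in the SMD (solvation model based on density) continuum model of acetonitrile: the change of model shifts the barrier by +0.3 kcal/mol. Among the steps counted for the class, 400 in all, the median shift of the barrier is +0.3 kcal/mol; eight of ten lie between +0.1 kcal/mol and +0.4 kcal/mol; this step belongs to those counted and lies within that span. When a further step of the class is taken up, the class's rule gives that step's barrier in the SMD model of acetonitrile as the one in the conductor-like model of acetonitrile plus 0.3 kcal/mol, in most cases within 0.2 kcal/mol, the span's greatest distance from the median; what the margin covers is the shift's spread among the counted steps, not a model's error; more than half of the median shift is margin here (0.2 kcal/mol of 0.3 kcal/mol): the direction carries to a further step, the size much less so. For the step at hand, 34.2 kcal/mol plus 0.3 kcal/mol gives 34.5 kcal/mol, the very value computed in the SMD model of acetonitrile, to the tenth; the barrier in the conductor-like model of acetonitrile, left as it is, lies 0.3 kcal/mol from the value computed in the SMD model of acetonitrile.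

How often such an estimate holds was counted on some computed cases of the class; for further cases it may hold less often.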